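`CS[C:2](=[S:6])[O:4][C@@:3](C)(Cc1ccco1)[CH3:8]`

The reacting centre C3 is a tertiary carbon. It carries O4, the methyl carbon C8, a second methyl group and a furylmethyl group, whose furan ring stands one methylene away from C3. O4 leads to C2, which bears the thione sulfur S6 and a methylthio group. H8 is one of the hydrogens on C8.

The step as drawn is `CS[C:2](=[S:6])[O:4][C@@:3](C)(Cc1ccco1)[CH3:8]>>CS[C:2]([SH:6])=[O:4].C[C:3](Cc1ccco1)=[CH2:8]`.

As drawn, from left to right, this step is a Chugaev elimination.

Across the drawn step, H8-S6 forms, H8-C8 and C3-O4 break, C8-C3 rises to a double bond, O4-C2 rises to a double bond and C2-S6 drops to a single bond.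

From these structures one would expect S6 to act as an internal base, taking H8 from C8 in one motion with the loss of the carbon-oxygen bond. The forecaster reasoned that a ring of six atoms is a comfortable arrangement for this hydrogen transfer. The forecaster thought that the tertiary C3 should weaken the carbon-oxygen bond, and it reasoned that the alkyl groups would stabilise positive charge building there. The forecaster judged the large, soft sulfur to be a good internal proton acceptor. The forecaster concluded that the barrier should be moderate. The forecaster argued that a carbon-sulfur double bond gives way to a much stronger carbon-oxygen double bond. That exchange should supply the driving force and should leave the step downhill.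

The height of the saddle point can be quoted in more than one way, and the count needs a stated convention. Unless something else is named, an energy here is an electronic energy at ωB97M-V/def2-TZVP on geometries from B3LYP-D3(BJ)/def2-SVP in the gas phase and a barrier is counted from the reactant at its lowest located minimum. The climb to the saddle point comes to a barrier of 35.7 kcal/mol at ωB97M-V/def2-TZVP//B3LYP-D3(BJ)/def2-SVP in the gas phase, in electronic energy, above the reactant at its lowest located minimum. The blind forecast of 32.0 kcal/mol for the barrier in electronic energy above the reactant at its lowest located minimum at ωB97M-V/def2-TZVP//B3LYP-D3(BJ)/def2-SVP in the gas phase came out 3.7 kcal/mol too low.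

The minimum at the reactant end of the path offers a starting point of its own, and the same saddle point carries a barrier of 33.1 kcal/mol at ωB97M-V/def2-TZVP//B3LYP-D3(BJ)/def2-SVP in the gas phase, in electronic energy, above the minimum at the reactant end of the path.

The level of theory is a further choice. With the saddle point and the minima on both sides kept as optimised at B3LYP-D3(BJ)/def2-SVP, the barrier in electronic energy above the reactant at its lowest located minimum in the gas phase comes to 29.5 kcal/mol at B3LYP-D3(BJ)/def2-SVP, 36.0 kcal/mol at M06-2X/6-311+G(d,p), 39.0 kcal/mol at M06-2X/6-31G(d), 31.4 kcal/mol at PBE0-D3(BJ)/def2-TZVP and 35.7 kcal/mol at ωB97M-V/def2-TZVP. Each of these levels can also be set against the level of the geometry. Set against B3LYP-D3(BJ)/def2-SVP, PBE0-D3(BJ)/def2-TZVP//B3LYP-D3(BJ)/def2-SVP raises the barrier, counted from the reactant at its lowest located minimum, by 1.9 kcal/mol; both barriers are in electronic energy in the gas phase. Next, set against B3LYP-D3(BJ)/def2-SVP, M06-2X/6-311+G(d,p)//B3LYP-D3(BJ)/def2-SVP raises the barrier, counted from the reactant at its lowest located minimum, by 6.5 kcal/mol; both barriers are in electronic energy in the gas phase. Finally, set against B3LYP-D3(BJ)/def2-SVP, M06-2X/6-31G(d)//B3LYP-D3(BJ)/def2-SVP raises the barrier, counted from the reactant at its lowest located minimum, by 9.5 kcal/mol; both barriers are in electronic energy in the gas phase.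

The step ends in the two products. The path shows a reaction energy of 5.2 kcal/mol at B3LYP-D3(BJ)/def2-SVP in the gas phase, in electronic energy, between the minima at the two ends of the path. It also shows a reaction energy of 5.6 kcal/mol at ωB97M-V/def2-TZVP//B3LYP-D3(BJ)/def2-SVP in the gas phase, in electronic energy, between the minima at the two ends of the path. Full separation brings a reaction energy of 14.3 kcal/mol at ωB97M-V/def2-TZVP//B3LYP-D3(BJ)/def2-SVP in the gas phase, in electronic energy, between the separate, relaxed molecules of the two sides. The blind forecast of -6.0 kcal/mol for the reaction energy in electronic energy between the separate, relaxed molecules of the two sides at ωB97M-V/def2-TZVP//B3LYP-D3(BJ)/def2-SVP in the gas phase came out 20.3 kcal/mol too low.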